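`COC(=O)C[N:6]=[N+:4]=[N-:2].c1coc([C:9]#[CH:3])c1`

Let us put the ring on the board straight away: five atoms, N6, N4, N2, C3 and C9, and this ring is where the bonds change. Here is the reaction as drawn: `COC(=O)C[N:6]=[N+:4]=[N-:2].c1coc([C:9]#[CH:3])c1>>COC(=O)C[n:6]1[n:4][n:2][cH:3][c:9]1-c1ccco1`. The step drawn here, read from left to right, is a 1,3-dipolar cycloaddition of an azide to an alkyne.

We read the left side slowly. The azide is a chain of three nitrogens, N6, N4 and N2, with a formal plus on N4 and a formal minus on N2. N6 carries a methylene, and that methylene carries the ester group. In the alkyne, C9 carries the furan ring and C3 carries its hydrogen.

Now the right side. Two bonds form, N6-C9 and N2-C3, and each joins an end of the azide chain to an alkyne carbon. N4 takes part in neither new bond. The ring closes through these two links, so the methylene on N6 and the furan ring on C9 stand on neighbouring ring atoms. C9-C3 is drawn as a triple bond on the left and as a ring bond on the right. N6-N4 and N4-N2 also stay in the ring.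

We need two conventions on the board. For the energies, unless something else is named, an energy here is an electronic energy at B3LYP-D3(BJ)/def2-SVP in the gas phase and a barrier is counted from the complex of the two partners. For the bonds, by bond order is meant the Wiberg bond order in the IAO basis, by charge the IAO charge.

Our eyes go to the two pairs of atoms that have to meet, N6 with C9 and N2 with C3. 1% into the stretch of the path in which the bonds change, the electronic energy at B3LYP-D3(BJ)/def2-SVP in the gas phase stands at 12.2 kcal/mol above the complex of the two partners; N6-C9 is 2.52 Å long (bond order 0.06), N2-C3 is 2.47 Å long (0.07).

Where does the transition state lie? 29% of the stretch of the path in which the bonds change lies before the transition state.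

How high does that saddle point stand? The calculation finds a barrier that comes to 19.2 kcal/mol in electronic energy above the complex of the two partners at B3LYP-D3(BJ)/def2-SVP in the gas phase. Right beside it we write a barrier that comes to 22.8 kcal/mol in electronic energy above the complex of the two partners at ωB97M-V/def2-TZVP//B3LYP-D3(BJ)/def2-SVP in the gas phase.

And how far have the two forming bonds come at that saddle point? At the transition state the two forming bonds stand, on average, at 22% of their change in bond order; under 40% counts as early and over 60% as late, so it is early; the per cent of the stretch measures something else, the place on the way. The path runs in one stage.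

We turn to N6-C9 and N2-C3 once more, now at the far edge of the stretch. 100% into the stretch of the path in which the bonds change, the electronic energy at B3LYP-D3(BJ)/def2-SVP in the gas phase stands at 53.4 kcal/mol below the complex of the two partners; N6-C9 is 1.46 Å long (bond order 1.15), N2-C3 is 1.37 Å long (1.32). From the point at 100% of that stretch the energy has 14.8 kcal/mol yet to fall to the minimum at the product end of the path. The calculation gives a reaction energy of -68.2 kcal/mol in electronic energy between the minima at the two ends of the path at B3LYP-D3(BJ)/def2-SVP in the gas phase.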